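How far along its path does the saddle point of this step lie, and where does that place it among steps of its kind?

Good question, and we can take it slowly. Begin at the reactant end of the path, where every bond is still as drawn on the left: `[BH3-:7][NH3+:1].C[C:3](C)=[N:2]c1cc(F)cc(F)c1>>[BH2:7][NH2:1].C[CH:3](C)[NH:2]c1cc(F)cc(F)c1`. As drawn, from left to right, this step is a transfer of two hydrogens from an amine borane to an imine.

Take the two molecules one at a time. The amine borane `[BH3-:7][NH3+:1]` has just two heavy atoms, B7 and N1, bonded to each other. B7 bears three hydrogens and a formal negative charge; N1 bears three hydrogens and a formal positive charge. Of those six hydrogens, two take part: H7 on B7 and H1 on N1. The other four stay on their atoms through to the product side.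

The imine `C[C:3](C)=[N:2]c1cc(F)cc(F)c1` has its double bond between C3 and N2. C3 bears two methyl groups and no hydrogen. N2 bears a phenyl ring and no hydrogen. That ring carries two fluorine atoms, each meta to the ring carbon bonded to N2, and its ortho and para positions hold only hydrogen. So the groups next to the reacting atoms of the imine are the two methyl groups on C3 and the fluorinated ring on N2, while B7 and N1 carry nothing but hydrogens and each other.

Now the bonds. Two bonds break and two form, and they fall into pairs, one pair for each travelling hydrogen. H1 passes from nitrogen to nitrogen: H1-N1 breaks and H1-N2 forms. H7 passes from boron to carbon: B7-H7 breaks and H7-C3 forms. C3-N2 drops to a single bond. The two atoms giving up hydrogen are bonded to each other, and so are the two atoms receiving it.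

On the right stand two molecules. In the amine `C[CH:3](C)[NH:2]c1cc(F)cc(F)c1`, C3 bears the former H7 and its two methyl groups, and N2 bears the former H1 and the fluorinated ring. In `[BH2:7][NH2:1]`, B7 and N1 each keep two hydrogens, and the formal charges are gone.

The drawing gives the two ends alone. Between them lies the path, traced from the saddle point down to both ends, and the question is how far the four forming and breaking bonds have come at that saddle point.

Counted from the complex of the two partners, the energies are electronic, at B3LYP-D3(BJ)/def2-SVP in the gas phase; how far a bond has come is measured by the share made of its change in Wiberg bond order from end to end of the path. The barrier comes to 19.3 kcal/mol, the reaction energy to -21.8 kcal/mol. The saddle point has H1-N2 at 1.31 Å (bond order 0.42), H7-C3 at 1.52 Å (bond order 0.33), H1-N1 at 1.27 Å (bond order 0.48) and B7-H7 at 1.35 Å (bond order 0.59). The 36 steps of its class, computed alike, have a median of 38% for how far the four forming and breaking bonds have come at the saddle point, and eight of ten lie between 36% and 41%; here it is 39% on the mean: this step lies inside that span. These steps split at their median reaction energy, -19.1 kcal/mol: the more downhill half has its saddle points at a median of 38%, the other half at 38%: within a point of each other: in this class the two halves do not part; this step is of the more downhill half. Its class beside two others computed alike, in the order of their median reaction energies; each gives that median and the median of how far the bonds have come at the saddle points: 258 steps of the kind a 1,3-dipolar cycloaddition of an azomethine ylide to an alkene: -43.0 kcal/mol, 27%; this step's own class, 36 steps: -19.1 kcal/mol, 38%; 54 steps of the kind an ester pyrolysis (syn elimination of an acid from a carboxylic or carbonic ester): +9.6 kcal/mol, 53%. In this step's class the bonds have come within 3 points of the class's median in eight of ten or more of the steps: so much to allow for on a next step of the class.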